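`FC(F)(F)[C@@H:9]([CH:8]=[CH2:7])[CH2:2][C:1](c1ccccc1)=[CH2:6]`

The trifluoromethyl group sits on C9, which also carries the vinyl group of C8 and C7 and is bonded to C2. C2 is a methylene next to C1, and C1 bears the phenyl group and a double bond to the methylene end C6. The step as drawn is `FC(F)(F)[C@@H:9]([CH:8]=[CH2:7])[CH2:2][C:1](c1ccccc1)=[CH2:6]>>FC(F)(F)/[CH:9]=[CH:8]/[CH2:7][CH2:6][C:1](c1ccccc1)=[CH2:2]`. As drawn, from left to right, this step is a Cope rearrangement. The C9-C2 bond breaks and a new C7-C6 bond forms. C8-C9 rises to a double bond, C2-C1 rises to a double bond, C7-C8 drops to a single bond and C1-C6 drops to a single bond. The reacting atoms form a ring of six atoms, and the transition state is a boat.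

The forecaster reasoned that the boat would cost energy: the central carbons C8 and C1 would repel each other, and the forming and breaking bonds would be eclipsed. The forecaster expected some help from the trifluoromethyl group as C9 went from tetrahedral to planar. The phenyl group on C1 was expected to lower the barrier slightly through some radical-like stabilization at the transition state. Poor overlap in the boat should offset part of these gains. The forecaster judged that turning the terminal alkene into an internal trans-disubstituted one would be favourable. It reasoned that the product would also shed the branched carbon carrying the trifluoromethyl group and would keep the styrene conjugation. The forecaster concluded that the rearrangement would run downhill.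

The level is ωB97M-V/def2-TZVP//B3LYP-D3(BJ)/def2-SVP in the gas phase and the energies are given in electronic energy, unless something else is named; a barrier is counted from the reactant at its lowest located minimum. For the climb itself, the calculation gives a barrier in electronic energy above the reactant at its lowest located minimum at ωB97M-V/def2-TZVP//B3LYP-D3(BJ)/def2-SVP in the gas phase that comes to 44.9 kcal/mol. The blind forecast of 36.0 kcal/mol for the barrier in electronic energy above the reactant at its lowest located minimum at ωB97M-V/def2-TZVP//B3LYP-D3(BJ)/def2-SVP in the gas phase lies 8.9 kcal/mol under the calculated value. Zero-point energy brings in a barrier in electronic energy with zero-point energy above the reactant at its lowest located minimum at ωB97M-V/def2-TZVP//B3LYP-D3(BJ)/def2-SVP in the gas phase that comes to 43.9 kcal/mol. Enthalpy gives a barrier in enthalpy above the reactant at its lowest located minimum at ωB97M-V/def2-TZVP//B3LYP-D3(BJ)/def2-SVP in the gas phase that comes to 43.3 kcal/mol. Free energy gives a barrier in free energy (harmonic, 1 atm) above the reactant at its lowest located minimum at ωB97M-V/def2-TZVP//B3LYP-D3(BJ)/def2-SVP in the gas phase that comes to 45.3 kcal/mol.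

Grimme's treatment of low modes gives each vibration an entropy between that of a harmonic oscillator and that of a free rotor, closer to the rotor the softer the vibration, while zero-point energy and enthalpy stay harmonic. With those low modes, the result is a barrier in free energy (low modes after Grimme, 1 atm) above the reactant at its lowest located minimum at ωB97M-V/def2-TZVP//B3LYP-D3(BJ)/def2-SVP in the gas phase that comes to 44.8 kcal/mol. Switching the standard state gives a barrier in free energy (harmonic, 1 M) above the reactant at its lowest located minimum at ωB97M-V/def2-TZVP//B3LYP-D3(BJ)/def2-SVP in the gas phase that comes to 45.3 kcal/mol, and the low-mode version gives a barrier in free energy (low modes after Grimme, 1 M) above the reactant at its lowest located minimum at ωB97M-V/def2-TZVP//B3LYP-D3(BJ)/def2-SVP in the gas phase that comes to 44.8 kcal/mol.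

The path itself starts from its own minimum, which yields a barrier in electronic energy above the minimum at the reactant end of the path at ωB97M-V/def2-TZVP//B3LYP-D3(BJ)/def2-SVP in the gas phase that comes to 41.5 kcal/mol.

Where does the step lead? The path ends with a reaction energy in electronic energy between the minima at the two ends of the path at ωB97M-V/def2-TZVP//B3LYP-D3(BJ)/def2-SVP in the gas phase that comes to -1.9 kcal/mol. A second level gives a reaction energy in electronic energy between the minima at the two ends of the path at B3LYP-D3(BJ)/def2-SVP in the gas phase that comes to -1.5 kcal/mol. Reactant and product show a reaction energy in electronic energy between the separate, relaxed molecules of the two sides at ωB97M-V/def2-TZVP//B3LYP-D3(BJ)/def2-SVP in the gas phase that comes to 0.4 kcal/mol. The blind forecast of -5.0 kcal/mol for the reaction energy in electronic energy between the separate, relaxed molecules of the two sides at ωB97M-V/def2-TZVP//B3LYP-D3(BJ)/def2-SVP in the gas phase lies 5.4 kcal/mol under the calculated value.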